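`[CH2:7]=[S+:6][O-:3].C[C:5]#[C:1]c1cccc(C#N)c1`

What has to be made and what has to be broken here: C7-C1, O3-C5, anything else? Read it off the drawn step: `[CH2:7]=[S+:6][O-:3].C[C:5]#[C:1]c1cccc(C#N)c1>>C[C:5]1=[C:1](c2cccc(C#N)c2)[CH2:7][S:6][O:3]1`. The step drawn here, read from left to right, is a 1,3-dipolar cycloaddition of a sulfine (a thiocarbonyl oxide) to an alkyne.

Start on the left, where you have two molecules. The sulfine `[CH2:7]=[S+:6][O-:3]` is a chain of three heavy atoms: the methylene carbon C7 is double-bonded to S6, and S6 is singly bonded to O3. S6 bears the formal plus charge and O3 the formal minus charge. The alkyne `C[C:5]#[C:1]c1cccc(C#N)c1` has its triple bond between C5 and C1. C5 carries a methyl group. C1 carries a phenyl ring, and that ring has a cyano group meta to C1.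

What stands on the right? One molecule, `C[C:5]1=[C:1](c2cccc(C#N)c2)[CH2:7][S:6][O:3]1`, with no formal charges. C7-C1 and O3-C5 are the two new bonds, and they close a five-membered ring of C1, C7, S6, O3 and C5. Is any bond lost outright? As drawn, none is: C7-S6 drops to a single bond, and C1-C5 goes from triple to double, the one double bond of the ring.

The comparison is of electronic energies in the gas phase; by reaction energy is meant the difference between the separate, relaxed molecules of the two sides; only the level of the energy changes: the geometries are those of B3LYP-D3(BJ)/def2-SVP. This step's reaction energy is -55.6 kcal/mol at B3LYP/def2-SVP and -63.6 kcal/mol at B3LYP-D3(BJ)/def2-SVP; that is a shift of -8.0 kcal/mol. Within the class, over 679 counted steps, the median shift is -8.7 kcal/mol, with eight of ten between -10.6 kcal/mol and -6.5 kcal/mol; among those counted, this step lies inside that span. For a further step of this class, the estimate of the reaction energy at B3LYP-D3(BJ)/def2-SVP is the value at B3LYP/def2-SVP less 8.7 kcal/mol, allowing 2.2 kcal/mol, that span's farthest reach from its median; what the margin covers is the shift's spread among the counted steps, not the error of either level. For this step the rule yields -55.6 kcal/mol less 8.7 kcal/mol, that is -64.3 kcal/mol, where B3LYP-D3(BJ)/def2-SVP gives -63.6 kcal/mol, a gap of 0.7 kcal/mol, inside the margin. The def2-SVP basis is too small for the bonds of oxidised sulfur. This step's reaction energy is better taken from ωB97M-V/def2-TZVP, which on the same geometries gives -51.3 kcal/mol.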